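In `CC(C)/[N:2]=[C:9](\C)[N-:3][N+:5]#[C:8]C>>CC(C)[n:2]1[c:8](C)[n:5][n:3][c:9]1C`, an isopropyl group stands on N2, and a methyl group stands on each of C8 and C9. The step drawn here, read from left to right, is a ring closure of an N-imidoyl nitrile imine to a 4H-1,2,4-triazole. The reactant `C[C:8]#[N+:5][N-:3]/[C:9](C)=[N:2]/C(C)C` is an open chain: N2 is doubly bonded to C9, C9 is singly bonded to N3, N3 is singly bonded to N5, and N5 is triply bonded to C8. Its formal charges are a negative one on N3 and a positive one on N5. N2 and C8 stand at the two ends of this chain. The one bond that forms is C8-N2, and it closes a five-membered ring of N2, C8, N5, N3 and C9 in the product `C[c:9]1[n:3][n:5][c:8](C)[n:2]1C(C)C`. C9-N2 drops to a single bond, N3-C9 rises to a double bond, and C8-N5 is drawn triple in the reactant and double in the product. In the product, N2 has three single bonds: to C8, to C9 and to the isopropyl carbon. The product carries no formal charge. The structures are the gas-phase ones throughout, and a solvent model is laid on them in single-point calculations; the barriers told here are electronic energies, all at B3LYP-D3(BJ)/def2-SVP; barriers are heights above the reactant at its lowest located minimum. For this step the calculation gives a barrier of 4.6 kcal/mol in the gas phase and of 4.9 kcal/mol in a conductor-like polarizable continuum model of toluene; the shift with the change of medium is +0.3 kcal/mol. Taking the 44 counted steps of the class together, the same change of medium shifts the barrier by +0.5 kcal/mol in the median, and by +0.2 kcal/mol to +0.8 kcal/mol in eight of ten; this step belongs to those counted and lies within that span. Turning to a further step of this class, the barrier in the conductor-like model of toluene is estimated as the one in the gas phase plus 0.5 kcal/mol, plus or minus 0.3 kcal/mol, the farthest that the span runs from its median; the margin is as wide as the shift scatters in the class and says nothing of a model's accuracy; the margin of this class is larger than half of its median shift (0.3 kcal/mol against 0.5 kcal/mol): in eight of ten counted steps the barrier shifts the same way, by +0.2 kcal/mol at one end and +0.8 kcal/mol at the other. Taking this step as the case, 4.6 kcal/mol plus 0.5 kcal/mol is 5.1 kcal/mol, and the calculation in the conductor-like model of toluene has 4.9 kcal/mol, and that leaves 0.2 kcal/mol, inside the margin; had nothing been added, 0.3 kcal/mol would lie between the two.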